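`C[C-:9]=[N+:5]=[C:1](C)N.C#[CH:7]`

Two bonds have to be made in this step, C1-C7 and C9-H7, and one has to be broken, C7-H7. The reaction is `C[C-:9]=[N+:5]=[C:1](C)N.C#[CH:7]>>C#[C:7][C:1](C)(N)/[N:5]=[CH:9]/C`. In `C[C-:9]=[N+:5]=[C:1](C)N` the central nitrogen N5 carries the formal positive charge and C9 the formal negative one; C1 bears a methyl group and an amino group, C9 a methyl group. The partner `C#[CH:7]` offers a terminal carbon, C7, with its hydrogen H7. In the product `C#[C:7][C:1](C)(N)/[N:5]=[CH:9]/C` the ethynyl group stands on C1, and the former H7 stands on C9. C1-N5, drawn as a double bond in the reactant, drops to a single bond. At the saddle point the reacting atoms C1, N5, C9, H7 and C7 form a ring of five atoms.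

The drawn structures give the connectivity and leave the energy open. How high is the barrier of this transfer, and how does the number move when the optimised structures are kept and the energy is evaluated anew under another description? A convention is needed at this point: unless something else is named, an energy here is an electronic energy at B3LYP-D3(BJ)/def2-SVP in the gas phase, and a barrier is counted from the separated molecules.

For the climb where the structures were optimised, the calculation gives a barrier in electronic energy above the separated molecules at B3LYP-D3(BJ)/def2-SVP in the gas phase that comes to 4.4 kcal/mol.

Next in the series, the calculation gives a barrier in electronic energy above the separated molecules at M06-2X/def2-TZVP//B3LYP-D3(BJ)/def2-SVP in the gas phase that comes to 9.0 kcal/mol. As for the shift, set against B3LYP-D3(BJ)/def2-SVP, M06-2X/def2-TZVP//B3LYP-D3(BJ)/def2-SVP raises the barrier, counted from the separated molecules, by 4.6 kcal/mol, both in electronic energy in the gas phase.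

For the remaining level, the calculation gives a barrier in electronic energy above the separated molecules at ωB97M-V/def2-TZVP//B3LYP-D3(BJ)/def2-SVP in the gas phase that comes to 7.3 kcal/mol. Here, set against B3LYP-D3(BJ)/def2-SVP, ωB97M-V/def2-TZVP//B3LYP-D3(BJ)/def2-SVP raises the barrier, counted from the separated molecules, by 2.9 kcal/mol, both in electronic energy in the gas phase.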